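How high is the barrier of the step `c1ccc([C:8]#[N+:2][S-:7])cc1.CS(=O)(=O)[C:6](C)=[CH2:1]>>CS(=O)(=O)[C@:6]1(C)[S:7][N:2]=[C:8](c2ccccc2)[CH2:1]1`, and what does that number depend on?

A phenyl group sits on C8, and N2 links C8 to S7, the terminal atom. N2 carries the positive formal charge and S7 the negative one. In the other partner, C1 is a bare methylene end, while C6 bears a methyl group and a methylsulfonyl group. Two bonds form, C8-C1 and S7-C6. C1-C6 drops to a single bond, and C8-N2 drops to a double bond. The product is a five-membered ring. As drawn, from left to right, this step is a 1,3-dipolar cycloaddition of a nitrile sulfide to an alkene.

Which kind of energy stands behind the number, how far does each further term move it, and from which starting point is it counted? Unless something else is named, an energy here is an electronic energy at ωB97M-V/def2-TZVP on geometries from B3LYP-D3(BJ)/def2-SVP in the gas phase and a barrier is counted from the separated molecules. The saddle point of this step carries a barrier that comes to 6.9 kcal/mol in electronic energy above the separated molecules at ωB97M-V/def2-TZVP//B3LYP-D3(BJ)/def2-SVP in the gas phase.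

Adding zero-point energy brings a barrier that comes to 7.6 kcal/mol in electronic energy with zero-point energy above the separated molecules at ωB97M-V/def2-TZVP//B3LYP-D3(BJ)/def2-SVP in the gas phase. The next kind of energy gives a barrier that comes to 7.3 kcal/mol in enthalpy above the separated molecules at ωB97M-V/def2-TZVP//B3LYP-D3(BJ)/def2-SVP in the gas phase. Then comes a barrier that comes to 20.2 kcal/mol in free energy (harmonic, 1 atm) above the separated molecules at ωB97M-V/def2-TZVP//B3LYP-D3(BJ)/def2-SVP in the gas phase. At the lower level the same step between kinds of energy reads as a clause of its own: going from electronic energy to free energy (harmonic, 1 atm) at B3LYP-D3(BJ)/def2-SVP in the gas phase raises the barrier, counted from the separated molecules, by 13.3 kcal/mol.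

The treatment of low modes after Grimme gives each vibration an entropy between that of a harmonic oscillator and that of a free rotor, the softer the vibration, the closer to the rotor, and it keeps zero-point energy and enthalpy harmonic. This treatment yields a barrier that comes to 21.1 kcal/mol in free energy (low modes after Grimme, 1 atm) above the separated molecules at ωB97M-V/def2-TZVP//B3LYP-D3(BJ)/def2-SVP in the gas phase.

The standard state is the next choice. The harmonic treatment then comes to a barrier that comes to 18.3 kcal/mol in free energy (harmonic, 1 M) above the separated molecules at ωB97M-V/def2-TZVP//B3LYP-D3(BJ)/def2-SVP in the gas phase. The treatment of low modes comes to a barrier that comes to 19.3 kcal/mol in free energy (low modes after Grimme, 1 M) above the separated molecules at ωB97M-V/def2-TZVP//B3LYP-D3(BJ)/def2-SVP in the gas phase.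

From where is the barrier counted? The two partners also form a complex, and this minimum is a second starting point. From it the calculation has a barrier that comes to 16.4 kcal/mol in electronic energy above the complex of the two partners at ωB97M-V/def2-TZVP//B3LYP-D3(BJ)/def2-SVP in the gas phase. The same saddle point also shows a barrier that comes to 17.9 kcal/mol in free energy (harmonic, 1 atm) above the complex of the two partners at ωB97M-V/def2-TZVP//B3LYP-D3(BJ)/def2-SVP in the gas phase. With the treatment of low modes it shows a barrier that comes to 17.2 kcal/mol in free energy (low modes after Grimme, 1 atm) above the complex of the two partners at ωB97M-V/def2-TZVP//B3LYP-D3(BJ)/def2-SVP in the gas phase. Counted from the complex of the two partners the barrier in electronic energy at B3LYP-D3(BJ)/def2-SVP in the gas phase is 13.7 kcal/mol higher than counted from the separated molecules. The depth of the complex is no sharp number here: in a double-zeta basis close partners borrow each other's basis functions, and that lowers both the complex and the transition state by a few kcal/mol against the separated molecules.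

The path has a reaction energy that comes to -31.1 kcal/mol in electronic energy between the minima at the two ends of the path at B3LYP-D3(BJ)/def2-SVP in the gas phase. The step ends with a reaction energy that comes to -40.8 kcal/mol in electronic energy between the minima at the two ends of the path at ωB97M-V/def2-TZVP//B3LYP-D3(BJ)/def2-SVP in the gas phase.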